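Look at what you have around the reacting atoms in `CCC[C:8](=[CH2:6])[CH2:7][O:1][S@:3](C)=O>>CCC[C:8]([CH2:6][S:3](C)(=O)=[O:1])=[CH2:7]`. As drawn, from left to right, this step is a [2,3] rearrangement of an allyl sulfinate to an allyl sulfone. What does the reactant carry at each reacting atom? C8 bears a propyl chain and stands between two carbons: C6, a terminal methylene joined to it by a double bond, and C7, a methylene joined to it by a single bond. C7 carries O1, and O1 links to the sulfur, S3. On S3 you find a methyl group and a doubly bonded oxygen, and S3 is drawn as a stereocentre. Which bonds change? C7-O1 breaks, and C6-S3 forms, a new bond from the methylene end to sulfur. C6-C8 drops to a single bond, C8-C7 rises to a double bond, and O1-S3 rises to a double bond. At the saddle point the reacting atoms C6, C8, C7, O1 and S3 form a ring of five atoms. In the product, S3 bears two doubly bonded oxygens, its methyl group and C6, and C7 is the terminal methylene. The geometries come from B3LYP-D3(BJ)/def2-SVP; the barriers, electronic energies in the gas phase, count from the reactant at its lowest located minimum. 37.9 kcal/mol at B3LYP-D3(BJ)/def2-SVP, 30.1 kcal/mol at B3LYP-D3(BJ)/def2-TZVP: this step's barrier moves by -7.8 kcal/mol between the two. In its class the 98 steps computed alike have a median move of -7.1 kcal/mol; the middle eight tenths reach from -7.8 kcal/mol to -6.1 kcal/mol: this step lies at the lower edge of that span. The barrier at B3LYP-D3(BJ)/def2-SVP with the class's median added came within 1.0 kcal/mol of the barrier at B3LYP-D3(BJ)/def2-TZVP in eight of ten or more of these steps: allow for as much on a next step of the class. Left as they are, this step's two barriers are 7.8 kcal/mol apart; the class's median added gives a sum of 30.8 kcal/mol, 0.7 kcal/mol away: within the allowance. This step is itself among the 98 steps counted.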